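Trust the drawing only as far as it goes. At the reactant end of the path every labelled atom still has the bonds it is drawn with. One molecule is `CCc1c[n:8]cc(C)c1`, a ring with an ethyl group and a methyl group on it, and its ring nitrogen is N8. The other is `C[C:2](=[O:9])[O:5][OH:1]`, in which C2 bears a methyl group, a double bond to O9 and a single bond to O5, and O5 is joined to O1, which carries H1. The step as drawn is `CCc1cc(C)c[n:8]c1.C[C:2](=[O:9])[O:5][OH:1]>>CCc1cc(C)c[n+:8]([O-:1])c1.C[C:2]([OH:9])=[O:5]`.

As drawn, from left to right, this step is an oxidation of a pyridine at nitrogen to its N-oxide by a peracid.

Now count what the two sides demand. Two bonds form and two break. N8-O1 forms and H1-O9 forms. O1-H1 breaks and O1-O5 breaks. C2-O9 drops to a single bond and O5-C2 rises to a double bond. O1 ends on N8, and H1 ends on O9. A drawing settles this bookkeeping; the sequence and the cost have to come from the calculation.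

The level is B3LYP-D3(BJ)/def2-SVP in the gas phase, the energies are given in electronic energy and a barrier is counted from the complex of the two partners, unless something else is named. By bond order is meant the Wiberg bond order in the IAO basis, by charge the IAO charge.

What do the lengths of N8-O1 and O1-O5 say at a point on the way up, and what does the energy say there? The point at 23% of the stretch of the path in which the bonds change has an electronic energy at B3LYP-D3(BJ)/def2-SVP in the gas phase of 23.2 kcal/mol above the complex of the two partners, with 1.98 Å for N8-O1 (bond order 0.29), 1.67 Å for H1-O9 (0.13), 1.00 Å for O1-H1 (0.73), 1.71 Å for O1-O5 (0.65).

Where does the transition state lie? 43% of the stretch of the path in which the bonds change lies before the transition state. Is that early or late? Early or late is judged here by the bond orders: on average the four forming and breaking bonds have come 28% of their way at the transition state (early under 40%, late over 60%), which makes it early; the place on the way, in per cent of the stretch, is a second measure.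

How high does the transition state stand? The calculation gives a 25.2 kcal/mol barrier above the complex of the two partners, in electronic energy at B3LYP-D3(BJ)/def2-SVP in the gas phase. Beside it stands a 30.7 kcal/mol barrier above the complex of the two partners, in electronic energy at ωB97M-V/def2-TZVP//B3LYP-D3(BJ)/def2-SVP in the gas phase.

Do the four bonds change together or one after the other? Along the path O1-H1 lags behind O1-O5. Where does each of O1-O5 and O1-H1 reach the middle of its change? O1-O5 has made half of its change by 40% of the stretch of the path in which the bonds change, and O1-H1 has made half of its change by 89% of that stretch. The path has a single stage.

Now go to the far side of the transition state and check the atom that has to change hands. Is H1 still on O1, or does O9 hold it, and what is left of O1-O5? The point at 99% of the stretch of the path in which the bonds change has an electronic energy at B3LYP-D3(BJ)/def2-SVP in the gas phase of 6.5 kcal/mol below the complex of the two partners, with 1.37 Å for N8-O1 (bond order 1.13), 1.07 Å for H1-O9 (0.64), 1.49 Å for O1-H1 (0.22), 2.31 Å for O1-O5 (0.02). From the point at 99% of that stretch the energy has 25.4 kcal/mol yet to fall to the minimum at the product end of the path. Next comes a reaction energy that comes to -31.9 kcal/mol between the minima at the two ends of the path, in electronic energy at B3LYP-D3(BJ)/def2-SVP in the gas phase.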